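Which bonds have to be made and which broken when the pyrone and the alkyne of this step combine, `O=c1o[cH:9][c:6](C(F)(F)F)[cH:5][cH:4]1.CO[C:7]#[CH:8]>>CO[C:7]1=[CH:8][C@H:4]2C(=O)O[C@@H:9]1[C:6](C(F)(F)F)=[CH:5]2`, and what sits at the atoms involved?

The step drawn here, read from left to right, is a Diels-Alder reaction of a 2-pyrone with an alkyne.

Let us take it patiently. Two bonds form: C4-C8 and C9-C7. No bond is lost altogether on the way to the product; the other changes are changes of bond order, and we will reach them once the molecules are in front of us.

On the left stands `O=c1[cH:4][cH:5][c:6](C(F)(F)F)[cH:9]o1`, a six-membered ring of five carbons and one oxygen. Its carbonyl carbon is bonded to C4 on one side and to the ring oxygen on the other, the ring oxygen is bonded to C9, and C5 and C6 complete the ring between C4 and C9. C4, C5 and C9 each carry a hydrogen, and C6 carries the trifluoromethyl group. Its partner is `[CH:8]#[C:7]OC`, in which C8-C7 is the triple bond, C7 bears the methoxy group and C8 bears a hydrogen.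

On the right stands `CO[C:7]1=[CH:8][C@@H:4]2[CH:5]=[C:6](C(F)(F)F)[C@H:9]1OC2=O`, a bridged bicycle. C4 and C9 are its bridgeheads, each with four single bonds, one of them to hydrogen. Three two-atom bridges link them: C8 and C7, C5 and C6, and the carbonyl carbon with the ring oxygen. The new bond C9-C7 joins two carbons that each hold an oxygen, while the new bond C4-C8 joins the carbon beside the carbonyl group to the hydrogen-bearing end of the alkyne.

C4-C5 drops to a single bond, C6-C9 drops to a single bond, C5-C6 rises to a double bond, and C8-C7 drops to a double bond.

Reaction energies are differences between the separate, relaxed molecules of the two sides; one set of geometries, optimised at B3LYP-D3(BJ)/def2-SVP, serves both levels; electronic energies in the gas phase are used throughout. The reaction energy of this step is -48.4 kcal/mol at B3LYP-D3(BJ)/def2-SVP, -50.7 kcal/mol at ωB97M-V/def2-TZVP; that is a shift of -2.3 kcal/mol. Among the 389 steps counted for this class, the shift has its median at -2.1 kcal/mol; -3.2 kcal/mol to -1.2 kcal/mol holds eight of ten; among those counted, this step lies inside that span. On a further step of the class, take 2.1 kcal/mol off the value at B3LYP-D3(BJ)/def2-SVP, and the result estimates that step's reaction energy at ωB97M-V/def2-TZVP, give or take 1.1 kcal/mol, that span's farthest reach from its median; the margin tells how well the one level can stand in for the other in this class, not how accurate either is. For this step the rule yields -48.4 kcal/mol less 2.1 kcal/mol, that is -50.5 kcal/mol; at ωB97M-V/def2-TZVP the calculation gives -50.7 kcal/mol, a gap of 0.2 kcal/mol, inside the margin.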